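What sits on the reacting atoms, and what has to be known before anything else is said about them? The drawing comes first: `N#CC[N:2]=[N+:5]=[N-:9].CC(=O)N(C)C[C:1]#[CH:8]>>CC(=O)N(C)C[c:1]1[n:9][n:5][n:2](CC#N)[cH:8]1`. In the azide, N2 carries a methylene group, and that methylene carries the cyano group. N5 is the central nitrogen with the formal plus charge, and N9 is the terminal nitrogen with the formal minus charge. In the alkyne, C8 carries a hydrogen. C1 carries a methylene group whose other bond goes to the amide nitrogen, and that nitrogen also holds a methyl group and an acetyl group. As drawn, from left to right, this step is a 1,3-dipolar cycloaddition of an azide to an alkyne. The new bonds are N2-C8 and N9-C1, and the atoms C1, N9, N5, N2 and C8 make up the five-membered ring of the product.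

The drawing leaves three questions open. How high is the barrier? What is the energy of the whole step? How far do those two figures differ from one level to another? The saddle point and the minima on both sides were optimised at B3LYP-D3(BJ)/def2-SVP, and that level serves as the reference here. Energies are given in electronic energy at B3LYP-D3(BJ)/def2-SVP in the gas phase and a barrier is counted from the separated molecules, unless something else is named. The step has to pass an 11.9 kcal/mol barrier in electronic energy above the separated molecules at B3LYP-D3(BJ)/def2-SVP in the gas phase. Between its two ends stands a -78.4 kcal/mol reaction energy in electronic energy between the separate, relaxed molecules of the two sides at B3LYP-D3(BJ)/def2-SVP in the gas phase.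

Every further level is a single point on those optimised structures, and a sceptic asks the same things of each. The first to examine is B3LYP/def2-SVP, which keeps the basis set of the reference. The calculation shows a 17.2 kcal/mol barrier in electronic energy above the separated molecules at B3LYP/def2-SVP//B3LYP-D3(BJ)/def2-SVP in the gas phase. How far does that stand from the reference? With B3LYP-D3(BJ)/def2-SVP as the reference, B3LYP/def2-SVP//B3LYP-D3(BJ)/def2-SVP gives a barrier, counted from the separated molecules, that is 5.3 kcal/mol higher, in electronic energy in the gas phase. The two ends of the step are separated by a -72.6 kcal/mol reaction energy in electronic energy between the separate, relaxed molecules of the two sides at B3LYP/def2-SVP//B3LYP-D3(BJ)/def2-SVP in the gas phase.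

Another functional comes next, in two basis sets: M06-2X/6-311+G(d,p) and M06-2X/def2-TZVP. The first of these brings a 17.8 kcal/mol barrier in electronic energy above the separated molecules at M06-2X/6-311+G(d,p)//B3LYP-D3(BJ)/def2-SVP in the gas phase. What is the shift? With B3LYP-D3(BJ)/def2-SVP as the reference, M06-2X/6-311+G(d,p)//B3LYP-D3(BJ)/def2-SVP gives a barrier, counted from the separated molecules, that is 5.9 kcal/mol higher, in electronic energy in the gas phase. For the whole step there is a -77.2 kcal/mol reaction energy in electronic energy between the separate, relaxed molecules of the two sides at M06-2X/6-311+G(d,p)//B3LYP-D3(BJ)/def2-SVP in the gas phase.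

What does the second basis set give on those structures? The answer is a 20.4 kcal/mol barrier in electronic energy above the separated molecules at M06-2X/def2-TZVP//B3LYP-D3(BJ)/def2-SVP in the gas phase. And against the reference? With B3LYP-D3(BJ)/def2-SVP as the reference, M06-2X/def2-TZVP//B3LYP-D3(BJ)/def2-SVP gives a barrier, counted from the separated molecules, that is 8.5 kcal/mol higher, in electronic energy in the gas phase. The step as a whole comes out with a -74.2 kcal/mol reaction energy in electronic energy between the separate, relaxed molecules of the two sides at M06-2X/def2-TZVP//B3LYP-D3(BJ)/def2-SVP in the gas phase.

One functional remains, and for it the calculation has a 14.7 kcal/mol barrier in electronic energy above the separated molecules at PBE0-D3(BJ)/def2-TZVP//B3LYP-D3(BJ)/def2-SVP in the gas phase. What separates this figure from the reference? With B3LYP-D3(BJ)/def2-SVP as the reference, PBE0-D3(BJ)/def2-TZVP//B3LYP-D3(BJ)/def2-SVP gives a barrier, counted from the separated molecules, that is 2.8 kcal/mol higher, in electronic energy in the gas phase. The last figure for the step is a -80.8 kcal/mol reaction energy in electronic energy between the separate, relaxed molecules of the two sides at PBE0-D3(BJ)/def2-TZVP//B3LYP-D3(BJ)/def2-SVP in the gas phase.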